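The reaction as drawn is `O=C(N(C[CH:6]=[CH2:8])c1[c:9]c(ccn1)OC)c1c2c(cccn2)cc(C(F)(c2cncnc2)F)c1>>c1([c:9]2c(ncc1)N(C[CH:6][CH2:8]2)C(c1c2ncccc2cc(c1)C(c1cncnc1)(F)F)=O)OC`. On the pyridine ring of the reactant, C9 carries the unpaired electron. One neighbour of C9 bears the methoxy group; the other bears the amide nitrogen, which also carries the quinoline carbonyl group and the allyl group. In that allyl group, C6 is the inner alkene carbon and C8 the terminal one.

Which bonds change? C8-C9 forms, and C8-C6 drops to a single bond. The change drawn is an attack of an aryl radical on an allyl group that closes a six-membered ring.

What barrier should this closure have? The forecaster reasoned that the aryl radical would be very reactive. It expected a strong new sigma bond to replace a pi bond, with much energy released. It argued that the short tether would make the approach angle less than ideal. It therefore expected a barrier somewhat above that of a simple intermolecular aryl addition. The forecaster inferred an early transition state from the energy released, and it expected C8-C9 to be long there.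

How long is the forming bond at the transition state? The computation gives C8-C9 measuring 2.33 Å at the saddle. The guess of 2.31 Å for C8-C9 was 0.02 Å too short. The closed ring then has C8-C9 measuring 1.50 Å at the end of the path. For the allyl double bond, the calculation yields a C8-C6 length of 1.32 Å at the reactant end, C8-C6 measuring 1.35 Å at the saddle and C8-C6 measuring 1.48 Å at the path's end.

How large is the barrier? The structures and energies were taken from a neural network potential, OrbMol v2. Gas-phase electronic energy is meant, measured from the reactant-side minimum. The closure faces a barrier that comes to 3.6 kcal/mol. The blind guess of 7.0 kcal/mol for the barrier lay 3.4 kcal/mol too high. The path was followed from one starting conformer.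

Where does the step finish? The closure comes with a reaction energy of -42.2 kcal/mol from the first minimum to the last. The potential was trained to match ωB97M-V with def2-TZVPD.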